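`COC(OC)[C:7](=[O:9])[N-:2][N+:4]#[C:6]c1ccccc1`

The one new bond to be made is C6-O9, which joins the carbon at the end of the nitrogen chain to the carbonyl oxygen and closes the ring. In the same step, C7-O9 drops to a single bond, N2-C7 rises to a double bond, and C6-N4 passes from a triple bond in the reactant to a double bond in the product, as drawn with localized bonds. Nothing breaks off, and the reactant and product are isomers.

The reactant is `COC(OC)[C:7](=[O:9])[N-:2][N+:4]#[C:6]c1ccccc1`, a single open-chain molecule. Its reacting chain runs from C7 through N2 and N4 to C6, with O9 attached to C7. C7 is a carbonyl carbon, double-bonded to O9 and single-bonded to N2. N2 carries a formal negative charge and N4 a formal positive charge, so the molecule as a whole is neutral. N2 and N4 are joined by a single bond. A phenyl ring sits directly on C6. C7 carries a dimethoxymethyl group, a carbon with one hydrogen and two methoxy groups.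

The product is `COC(OC)[c:7]1[n:2][n:4][c:6](-c2ccccc2)[o:9]1`. Its central ring is five-membered and holds one oxygen, two nitrogens and two carbons. Going around this ring, the atoms are O9, C6, N4, N2 and C7, and C7 is joined back to O9. O9 therefore stands between the two ring carbons, and N2 and N4 stand next to each other on the opposite side. The phenyl ring stays on C6 and the dimethoxymethyl group stays on C7, so the two substituents flank O9. Neither nitrogen carries a substituent or a formal charge in the product. The phenyl ring and the two methoxy groups are drawn the same on both sides of the reaction.

A card of this reaction's class is counted over 36 reactions that we have computed ourselves, each with a path that joins its two ends; each is, as drawn, a ring closure of an N-acyl nitrile imine to a 1,3,4-oxadiazole; all of them start from a nitrile imine with a carbon-bound group on the nitrile carbon and an acyl, methoxycarbonyl, dimethylcarbamoyl or (methylthio)carbonyl group on the end nitrogen; the card was counted without this reaction, of which the same holds. The level is ωB97M-V/def2-TZVP//B3LYP-D3(BJ)/def2-SVP in the gas phase, the energies are electronic, and a barrier counts from the minimum at the reactant end of the path. Eight of ten barriers of the card lie between 4.8 kcal/mol and 5.7 kcal/mol; the median, 5.1 kcal/mol, is the estimate for this reaction. Tried on its own members, each left out in turn, the median of the others misses the calculated barrier by 0.4 kcal/mol on the mean; 100% of these estimates lie within two kcal/mol. For this reaction the calculation gives a barrier of 4.4 kcal/mol. That lies under the lower end of the span of the card's middle eight tenths. The estimate is 0.7 kcal/mol too high; this miss is about as large as the card's mean error, 0.4 kcal/mol. At the saddle point, for C6-O9 eight of ten of the card's reactions have 2.28 Å to 2.31 Å; their median, the estimate, is 2.30 Å, and the calculation gives 2.33 Å, 0.03 Å from it. Judged by how far the bond changes have come, the transition state is early.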